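Student: What does this ylide do with the enol ether, and how high is the barrier from one setting of the calculation to the next?

Tutor: Start with the groups on the reacting atoms in `C/[N+:6]([CH2-:5])=[CH:1]\C#N.CO[C:4](C)=[CH2:8]>>CO[C@:4]1(C)[C@H:1](C#N)[N:6](C)[CH2:5][CH2:8]1`. In the ylide, C1 carries a hydrogen and the cyano group, and a double bond joins it to N6. N6 carries a methyl group and a formal positive charge. Its other carbon neighbour in the chain, C5, is a methylene end with a formal negative charge. That gives a chain of three atoms, C1, N6 and C5, with a carbon at each end. In the enol ether, C4 carries a methoxy group and a methyl group, and a double bond joins it to C8, a methylene end with two hydrogens.

Now read across to the right-hand side. C1 is bonded to C4 there, and C5 is bonded to C8. The carbon with the cyano group has paired with the carbon with the methoxy group, and the two methylene carbons have become neighbours. So C1-C4 forms and C5-C8 forms in the same step, and C4-C8 drops to a single bond. The product is a five-membered ring of four carbons and one nitrogen, running from C1 through N6, C5, C8 and C4 back to C1. N6 has lost its formal charge and has single bonds to C1, C5 and its methyl group. C1 and C4 are both drawn as stereocentres. The cyano group, the methoxy group and the two methyl groups stay as drawn from left to right. The saddle point of this step has the exo shape. Endo and exo go by the alkene's methyl group here, and not by its ether group.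

No structure was relaxed in a solvent: each number there rests on single points at the gas-phase geometries and is set against the gas phase; energies are electronic, at B3LYP-D3(BJ)/def2-SVP, the barrier counted from the complex of the two partners; 0.5 kcal/mol or less counts as about the same. The calculation gives this step a barrier of 10.0 kcal/mol in the gas phase. With the conductor-like model, acetonitrile leaves the barrier unchanged to the tenth of a kcal/mol; toluene leaves it unchanged to the tenth of a kcal/mol: both count as about the same as in the gas phase. With SMD, acetonitrile raises the barrier by 0.2 kcal/mol; toluene raises it by 0.1 kcal/mol: both count as about the same as in the gas phase. Which of the two continuum models is used, the conductor-like one or SMD, moves the barrier by no more than 0.5 kcal/mol for either solvent. By charge is meant the IAO charge. The labelled atoms are C1 with its cyano group, N6 with its methyl group, the methylene carbon C5, C4 with its methoxy and methyl groups, and the methylene carbon C8, and at them C1-C4 and C5-C8 form while C4-C8 drops to a single bond. At the transition state the labelled atoms bear 0.21 e less charge, signs aside, than at the reactant end of the path. In every 100 steps computed alike whose labelled atoms bear over 0.10 e less charge, signs aside, at the transition state, acetonitrile in the conductor-like model lowers the barrier in 31, raises it in 33 and leaves it about the same in 36: this step belongs to the 36 with about the same barrier; in SMD acetonitrile leaves this step's barrier about the same.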